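Start with what you can read off the drawing. Here is the first partner, `C1CC1[N+:6](=[CH2:9])[O-:3]`. Its nitrogen N6 carries a cyclopropyl ring and the positive formal charge, its oxygen O3 carries the negative one and nothing further, and its carbon C9 is a bare methylene end. Now the second partner, `FC(F)(F)C[C:5]#[CH:7]`. The triple bond joins C5 to C7: C5 carries the trifluoroethyl group, and C7 carries only a hydrogen.

What can these two do? The ends C9 and O3 can add across the triple bond in two ways. You can send C9 to the substituted carbon and O3 to the terminal one: `C1CC1[N+:6](=[CH2:9])[O-:3].FC(F)(F)C[C:5]#[CH:7]>>FC(F)(F)C[C:5]1=[CH:7][O:3][N:6](C2CC2)[CH2:9]1`. Here C9-C5 forms, O3-C7 forms, and the substituted carbon at carbon path gives `FC(F)(F)CC1=CON(C2CC2)C1`. Or you can swap the pairing: `C1CC1[N+:6](=[CH2:9])[O-:3].FC(F)(F)C[C:5]#[CH:7]>>FC(F)(F)C[C:5]1=[CH:7][CH2:9][N:6](C2CC2)[O:3]1`. There C9-C7 forms, O3-C5 forms, and the substituted carbon at oxygen path gives `FC(F)(F)CC1=CCN(C2CC2)O1`. Count the new ring in either product and you find five atoms, with a double bond left between the two alkyne carbons and the N6-C9 double bond now single.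

What would you guess from the drawings alone? The forecaster mistakenly reasoned that the nitrone's occupied orbital would have its largest lobe on C9, though in a nitrone that lobe is on the oxygen. It reasoned that the alkyne's empty orbital would have its largest lobe on C7. On those premises, the pairing should favour a bond between C9 and C7, and it should send oxygen to C5. The forecaster argued that the trifluoromethyl group would lower the empty orbital and reinforce that preference. The trifluoroethyl arm should also sit better next to the small oxygen than next to C9. The forecaster expected that the substituted carbon at oxygen path would have the lower barrier. The forecaster judged that the unsubstituted C9 and a weakly polarizing substituent would keep the split moderate.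

What follows is electronic energy at ωB97M-V/def2-TZVP on geometries from B3LYP-D3(BJ)/def2-SVP in the gas phase, with each barrier counted from the separated molecules, wherever nothing else is named. Now the two barriers: the blind forecast that the substituted carbon at oxygen path would have the lower barrier holds: the barrier in electronic energy above the separated molecules at ωB97M-V/def2-TZVP//B3LYP-D3(BJ)/def2-SVP in the gas phase on the substituted carbon at oxygen path, 11.4 kcal/mol, is lower than that on the substituted carbon at carbon path, 13.7 kcal/mol. The blind forecast of 2.0 kcal/mol for the gap by which the substituted carbon at oxygen path would lie below the other, both barriers taken in electronic energy above the separated molecules at ωB97M-V/def2-TZVP//B3LYP-D3(BJ)/def2-SVP in the gas phase, came out 0.3 kcal/mol too small, which counts as a hit.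

Put the two paths to the calculation directly, and you get the verdict: the substituted carbon at oxygen path is favoured over the substituted carbon at carbon path, of the paths computed. In numbers, the barrier in electronic energy above the separated molecules at ωB97M-V/def2-TZVP//B3LYP-D3(BJ)/def2-SVP in the gas phase of the substituted carbon at oxygen path lies 2.3 kcal/mol below that of the substituted carbon at carbon path.

What do the two transition states look like? In each path the reacting atoms form a ring of five atoms. How much have the reacting bonds changed by then? By bond order is meant the Wiberg bond order in the IAO basis, by charge the IAO charge, at B3LYP-D3(BJ)/def2-SVP. The transition state is early in both paths. For the path that joins C9 to C5, C9-C5 has made 36% of its change in bond order at the transition state of the substituted carbon at carbon path, and O3-C7 has made 30% of its change in bond order. For the path that joins C9 to C7, C9-C7 has made 37% of its change in bond order at the transition state of the substituted carbon at oxygen path, and O3-C5 has made 27% of its change in bond order.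

Now look at the charges, beginning with the two nitrone ends. At the carbon end, the charge on C9 at the transition state of the substituted carbon at carbon path, -0.19 e, and that at the transition state of the substituted carbon at oxygen path, -0.18 e, are about the same. At the oxygen end, the charge on O3 at the transition state of the substituted carbon at carbon path, -0.42 e, is more positive than that at the transition state of the substituted carbon at oxygen path, -0.45 e.

And the alkyne carbons, where the two paths pair differently? In the path that joins C9 to C5, you find a charge of -0.10 e on C5 at the transition state of the substituted carbon at carbon path and a charge of -0.14 e on C7. In the path that joins C9 to C7, you find a charge of -0.25 e on C7 at the transition state of the substituted carbon at oxygen path and a charge of 0.01 e on C5.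

What about the two products? The reaction energy in electronic energy between the separate, relaxed molecules of the two sides at ωB97M-V/def2-TZVP//B3LYP-D3(BJ)/def2-SVP in the gas phase on the substituted carbon at carbon path, -51.9 kcal/mol, is higher than that on the substituted carbon at oxygen path, -53.4 kcal/mol.

One last look at the two barriers, this time with the functional that gave the geometries: the barrier in electronic energy above the separated molecules at B3LYP-D3(BJ)/def2-SVP in the gas phase on the substituted carbon at oxygen path, 6.7 kcal/mol, is lower than that on the substituted carbon at carbon path, 8.0 kcal/mol.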